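What is the barrier of `[CH2:5]=[CH:1][CH:8]=[CH2:3].C/[N:6]=[CH:2]/C1CC1>>C[N:6]1[CH2:3][CH:8]=[CH:1][CH2:5][C@@H:2]1C1CC1`, and how far does that number differ from one level of theory to another?

Two bonds have to be made: C5-C2 and C3-N6. The drawn structures show what else has to change. C5-C1 drops to a single bond, C8-C3 drops to a single bond, and C2-N6 drops to a single bond. C1-C8 rises to a double bond. N6 keeps its methyl group, and C2 keeps its cyclopropyl group. The two new bonds, C5-C2 and C3-N6, close the ring of the product.

The step drawn here, read from left to right, is a hetero-Diels-Alder reaction of a diene with a heterodienophile.

Now to the structures behind the numbers. The saddle point and the minima on both sides were optimised at B3LYP-D3(BJ)/def2-SVP in gas phase. At that saddle point the reacting atoms form a ring of six atoms, and the shape is endo, with cyclopropyl as the reference group. Every other level below is a single point on those same structures. That leaves three open questions. How high is the barrier? What is the reaction energy? And how far do both numbers differ between levels?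

Unless something else is named, an energy here is an electronic energy at B3LYP-D3(BJ)/def2-SVP in the gas phase and a barrier is counted from the separated molecules. The step has a 22.3 kcal/mol barrier above the separated molecules, in electronic energy at B3LYP-D3(BJ)/def2-SVP in the gas phase. Beside it stands a reaction energy that comes to -31.8 kcal/mol between the separate, relaxed molecules of the two sides, in electronic energy at B3LYP-D3(BJ)/def2-SVP in the gas phase.

This level contains a dispersion term, so what does that term do to the barrier? At B3LYP-D3(BJ)/def2-SVP, in electronic energy, the D3(BJ) dispersion term lowers the barrier, counted from the separated molecules, by 10.4 kcal/mol.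

Now leave that term out and keep the basis set. With B3LYP/def2-SVP, the step has a 32.7 kcal/mol barrier above the separated molecules, in electronic energy at B3LYP/def2-SVP//B3LYP-D3(BJ)/def2-SVP in the gas phase. Beside it stands a reaction energy that comes to -22.9 kcal/mol between the separate, relaxed molecules of the two sides, in electronic energy at B3LYP/def2-SVP//B3LYP-D3(BJ)/def2-SVP in the gas phase.

Next, keep that functional and change the basis set. With B3LYP/6-31G(d), the step has a 33.1 kcal/mol barrier above the separated molecules, in electronic energy at B3LYP/6-31G(d)//B3LYP-D3(BJ)/def2-SVP in the gas phase. Beside it stands a reaction energy that comes to -21.4 kcal/mol between the separate, relaxed molecules of the two sides, in electronic energy at B3LYP/6-31G(d)//B3LYP-D3(BJ)/def2-SVP in the gas phase. How far does this barrier stand from the one at the level of the optimisation? From B3LYP-D3(BJ)/def2-SVP to B3LYP/6-31G(d)//B3LYP-D3(BJ)/def2-SVP the barrier, counted from the separated molecules, rises by 10.8 kcal/mol; both barriers are in electronic energy in the gas phase.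

The last level brings another functional, a dispersion term and another basis set. The step here has a 23.0 kcal/mol barrier above the separated molecules, in electronic energy at PBE0-D3(BJ)/def2-TZVP//B3LYP-D3(BJ)/def2-SVP in the gas phase. Beside it stands a reaction energy that comes to -34.9 kcal/mol between the separate, relaxed molecules of the two sides, in electronic energy at PBE0-D3(BJ)/def2-TZVP//B3LYP-D3(BJ)/def2-SVP in the gas phase. And how does this barrier stand against the one at the level of the optimisation? From B3LYP-D3(BJ)/def2-SVP to PBE0-D3(BJ)/def2-TZVP//B3LYP-D3(BJ)/def2-SVP the barrier, counted from the separated molecules, moves by 0.7 kcal/mol: the two values count as about the same; both barriers are in electronic energy in the gas phase.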